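The drawing `COc1ccc([Se@:6](=[O:5])[C@H:7](C)[CH3:4])cc1>>COc1ccc([Se:6][OH:5])cc1.C[CH:7]=[CH2:4]` puts an aryl ring, an oxygen atom and an isopropyl group on one selenium atom. The step drawn here, read from left to right, is a selenoxide syn elimination.

The left side is a single molecule, `COc1ccc([Se@:6](=[O:5])[C@H:7](C)[CH3:4])cc1`. Its selenium atom, Se6, is drawn with a defined configuration and carries O5 through a double bond. The aryl ring bears a methoxy group para to Se6. The isopropyl group is attached to Se6 through its methine carbon, C7. C4 is one of the two methyl carbons of that group, and H4 is one of the three hydrogens on C4. The oxygen O5 and the carbon C4 are therefore both two bonds away from C7 or Se6 on opposite sides of the bond that is lost.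

The right side holds two molecules. One is the selenenic acid `COc1ccc([Se:6][OH:5])cc1`, in which O5 now carries the former H4. The other is propene, `C[CH:7]=[CH2:4]`, which contains both C7 and C4.

On the product side, H4-O5 is the one new bond. H4-C4 breaks, and C7-Se6 breaks in the same step. C4-C7 rises to a double bond, and the bond between selenium and oxygen, drawn double on the left, is drawn single on the right.

Throughout this class one molecule becomes two; geometries, harmonic frequencies and energies are all computed at B3LYP-D3(BJ)/def2-SVP in the gas phase; both reaction energies are differences between the separate, relaxed molecules of the two sides, product side less reactant side. A correction of -2.3 kcal/mol leads from this step's reaction energy of 5.6 kcal/mol in electronic energy to 3.3 kcal/mol with zero-point energy. Every vibration keeps some energy even at absolute zero, its zero-point energy; two molecules made from one have fewer vibrations together than the one had. Over 8,144 computed steps of every class in which one molecule becomes two (up to 24 non-hydrogen atoms), the correction has a median of -3.8 kcal/mol, and four in five lie between -5.0 kcal/mol and -2.4 kcal/mol; without a class to go by, the estimate is the electronic reaction energy less 3.8 kcal/mol, give or take 1.4 kcal/mol. In this class by itself 106 steps are counted: a median correction of -2.3 kcal/mol, with four in five from -2.7 kcal/mol to -1.9 kcal/mol; this step's own correction lies inside that range. The finer rule puts the reaction energy with zero-point energy of a further step of the class at its electronic reaction energy less 2.3 kcal/mol, margin 0.4 kcal/mol (how far that range reaches from its median); a margin here is on the correction alone, not on the reaction energy's own accuracy. Here the rule by the count of molecules yields 1.8 kcal/mol and the calculation 3.3 kcal/mol: a gap of 1.5 kcal/mol, outside that rule's margin of 1.4 kcal/mol. The class's rule on this step: 5.6 kcal/mol less 2.3 kcal/mol gives 3.3 kcal/mol, which is the computed value to the tenth; on this step the class's rule is the closer of the two.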